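`O=[c:8]1[o:3][c:6](-c2ccccc2)[n:4][n:9]1-c1ccc(Cl)cc1`

Looking at what the reacting atoms carry: a phenyl group on C6, a chlorophenyl group on N9 with its chlorine para to N9, and a carbonyl oxygen outside the ring on C8, in `O=[c:8]1[o:3][c:6](-c2ccccc2)[n:4][n:9]1-c1ccc(Cl)cc1>>O=[C:8]=[O:3].Clc1ccc([N-:9][N+:4]#[C:6]c2ccccc2)cc1`. As drawn, from left to right, this step is a loss of carbon dioxide from a 1,3,4-oxadiazol-2(3H)-one to a nitrile imine.

Left side: one molecule, a five-membered ring of two nitrogens, one oxygen and two carbons. Going round it, C8 is bonded to O3 and N9, O3 to C6, C6 to N4, and N4 to N9.

Right side: two molecules. One is carbon dioxide, with C8 in the middle and the old carbonyl oxygen and O3 as its two oxygens. The other is an open chain running from the chlorophenyl group through N9, N4 and C6 to the phenyl group, with a formal minus charge on N9 and a formal plus charge on N4.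

Two bonds break: C6-O3 and N9-C8, the two ring bonds that tie the C8 and O3 unit to the rest of the ring. No pair of atoms that is unbonded on the left is bonded on the right. C8-O3 rises to a double bond. C6-N4, double in the Kekulé drawing of the ring, is a triple bond in the open chain. C6 has two neighbours on the right, N4 and a carbon of the phenyl group, and N9 also has two, N4 and a carbon of the chlorophenyl group.

Both levels are run on one set of geometries, from B3LYP-D3(BJ)/def2-SVP; by reaction energy is meant the difference between the separate, relaxed molecules of the two sides; the comparison is of electronic energies in the gas phase. This step's reaction energy is 44.4 kcal/mol at M06-2X/def2-TZVP and 48.4 kcal/mol at ωB97M-V/def2-TZVP: a shift of +4.0 kcal/mol. Within the class, over 111 counted steps, the shift has its median at +2.5 kcal/mol; +1.6 kcal/mol to +3.8 kcal/mol holds eight of ten; this step is among those counted and lies over that span. On a further step of the class, its reaction energy at M06-2X/def2-TZVP plus 2.5 kcal/mol stands for the one at ωB97M-V/def2-TZVP, usually to within 1.3 kcal/mol, that span's farthest reach from its median; the margin is on the shift between the two levels alone, not on how accurate either level is. On this step: 44.4 kcal/mol plus 2.5 kcal/mol gives 46.9 kcal/mol; the calculation at ωB97M-V/def2-TZVP has 48.4 kcal/mol; the difference, 1.5 kcal/mol, is outside the margin.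

How often such an estimate holds was counted on some computed cases of the class; for further cases it may hold less often.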